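Let us put the step on the board: `CC[n:6]1[n:8][c:9](-c2cccc(F)c2)[o:4][c:7]1=O>>CC[N-:6][N+:8]#[C:9]c1cccc(F)c1.O=[C:7]=[O:4]`. Two bonds have to break, C9-O4 and N6-C7, and both belong to the ring. The ring of `CC[n:6]1[n:8][c:9](-c2cccc(F)c2)[o:4][c:7]1=O` has five atoms; N6 carries the ethyl group and C9 carries the fluorophenyl ring. With both bonds gone, C7 and O4 leave as carbon dioxide, and C7-O4 rises to a double bond. The remaining fragment is `CC[N-:6][N+:8]#[C:9]c1cccc(F)c1`, with a formal negative charge on N6, a formal positive charge on N8, and a triple bond joining N8 to C9. The step drawn here, read from left to right, is a loss of carbon dioxide from a 1,3,4-oxadiazol-2(3H)-one to a nitrile imine.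

A few things are open at the whiteboard. How high is the saddle point on the way there? When a colleague quotes the barrier, which number is meant? How far does that number move when we change the kind of energy, the level of theory, or the medium around the molecule?

Before we write any height down, we agree on terms: the level is ωB97M-V/def2-TZVP//B3LYP-D3(BJ)/def2-SVP in the gas phase and the energies are given in electronic energy, unless something else is named; a barrier is counted from the reactant at its lowest located minimum. Counted that way, the step carries a 61.4 kcal/mol barrier in electronic energy above the reactant at its lowest located minimum at ωB97M-V/def2-TZVP//B3LYP-D3(BJ)/def2-SVP in the gas phase.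

Now we walk through the kinds of energy, beginning from this bare value. Zero-point energy is the vibrational energy that a molecule keeps even at absolute zero. Once we include it, the calculation has a 58.3 kcal/mol barrier in electronic energy with zero-point energy above the reactant at its lowest located minimum at ωB97M-V/def2-TZVP//B3LYP-D3(BJ)/def2-SVP in the gas phase. Enthalpy is the next entry on our board, and there we write a 58.9 kcal/mol barrier in enthalpy above the reactant at its lowest located minimum at ωB97M-V/def2-TZVP//B3LYP-D3(BJ)/def2-SVP in the gas phase. For free energy we write a 56.8 kcal/mol barrier in free energy (harmonic, 1 atm) above the reactant at its lowest located minimum at ωB97M-V/def2-TZVP//B3LYP-D3(BJ)/def2-SVP in the gas phase. Treating the low modes after Grimme brings a 57.4 kcal/mol barrier in free energy (low modes after Grimme, 1 atm) above the reactant at its lowest located minimum at ωB97M-V/def2-TZVP//B3LYP-D3(BJ)/def2-SVP in the gas phase. The other standard state brings a 56.8 kcal/mol barrier in free energy (harmonic, 1 M) above the reactant at its lowest located minimum at ωB97M-V/def2-TZVP//B3LYP-D3(BJ)/def2-SVP in the gas phase and a 57.4 kcal/mol barrier in free energy (low modes after Grimme, 1 M) above the reactant at its lowest located minimum at ωB97M-V/def2-TZVP//B3LYP-D3(BJ)/def2-SVP in the gas phase.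

We can take the same walk at the level of the geometry itself. Going from electronic energy to electronic energy with zero-point energy at B3LYP-D3(BJ)/def2-SVP in the gas phase lowers the barrier, counted from the reactant at its lowest located minimum, by 3.1 kcal/mol, and going from electronic energy to enthalpy at B3LYP-D3(BJ)/def2-SVP in the gas phase lowers the barrier, counted from the reactant at its lowest located minimum, by 2.5 kcal/mol. Going from electronic energy to free energy (harmonic, 1 atm) at B3LYP-D3(BJ)/def2-SVP in the gas phase lowers the barrier, counted from the reactant at its lowest located minimum, by 4.6 kcal/mol, and going from electronic energy to free energy (low modes after Grimme, 1 atm) at B3LYP-D3(BJ)/def2-SVP in the gas phase lowers the barrier, counted from the reactant at its lowest located minimum, by 4.0 kcal/mol.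

Next we hold the structures still and change the method applied to them. Keeping the structures of the saddle point and of the minima on both sides as B3LYP-D3(BJ)/def2-SVP gave them, the barrier in electronic energy above the reactant at its lowest located minimum in the gas phase is 55.2 kcal/mol at B3LYP-D3(BJ)/def2-SVP, 55.8 kcal/mol at B3LYP/6-31G(d), 59.9 kcal/mol at M06-2X/def2-TZVP, 59.8 kcal/mol at PBE0-D3(BJ)/def2-TZVP and 61.4 kcal/mol at ωB97M-V/def2-TZVP. Let us write each one against the starting column. In electronic energy in the gas phase, the change from B3LYP-D3(BJ)/def2-SVP to B3LYP/6-31G(d)//B3LYP-D3(BJ)/def2-SVP moves the barrier, counted from the reactant at its lowest located minimum, by 0.6 kcal/mol, which counts as about the same. In electronic energy in the gas phase, the change from B3LYP-D3(BJ)/def2-SVP to M06-2X/def2-TZVP//B3LYP-D3(BJ)/def2-SVP raises the barrier, counted from the reactant at its lowest located minimum, by 4.7 kcal/mol. In electronic energy in the gas phase, the change from B3LYP-D3(BJ)/def2-SVP to PBE0-D3(BJ)/def2-TZVP//B3LYP-D3(BJ)/def2-SVP raises the barrier, counted from the reactant at its lowest located minimum, by 4.6 kcal/mol.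

One more change remains on our list. Going from the gas phase to a conductor-like polarizable continuum model of acetonitrile at B3LYP-D3(BJ)/def2-SVP, in electronic energy, lowers the barrier, counted from the reactant at its lowest located minimum, by 3.7 kcal/mol, and going from the gas phase to the SMD (solvation model based on density) continuum model of acetonitrile at B3LYP-D3(BJ)/def2-SVP, in electronic energy, lowers the barrier, counted from the reactant at its lowest located minimum, by 3.1 kcal/mol. Going from the gas phase to a conductor-like polarizable continuum model of toluene at B3LYP-D3(BJ)/def2-SVP, in electronic energy, lowers the barrier, counted from the reactant at its lowest located minimum, by 1.9 kcal/mol, and going from the gas phase to the SMD (solvation model based on density) continuum model of toluene at B3LYP-D3(BJ)/def2-SVP, in electronic energy, lowers the barrier, counted from the reactant at its lowest located minimum, by 1.4 kcal/mol.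

Where does the step lead? The step has a 49.1 kcal/mol reaction energy in electronic energy between the minima at the two ends of the path at ωB97M-V/def2-TZVP//B3LYP-D3(BJ)/def2-SVP in the gas phase. The step also has a 42.8 kcal/mol reaction energy in electronic energy between the minima at the two ends of the path at B3LYP-D3(BJ)/def2-SVP in the gas phase.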